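On the left of `CS(=O)(=O)[N:7]=[N+:5]=[N-:3].c1coc(C[C:8]#[CH:6])n1>>CS(=O)(=O)[n:7]1[n:5][n:3][cH:6][c:8]1Cc1ncco1`, a sulfonyl group bearing a methyl group sits on N7, the end of a chain of three nitrogens, while N3 at the other end of that chain carries no substituent. Partner A is `CS(=O)(=O)[N:7]=[N+:5]=[N-:3]`, which bears N3, N5 and N7, and partner B is `[CH:6]#[C:8]Cc1ncco1`, which bears C6 and C8. In partner B, C6 is a terminal alkyne carbon that bears a hydrogen, and C8 bears a methylene group, which links it to an oxazole ring. The step drawn here, read from left to right, is a 1,3-dipolar cycloaddition of an azide to an alkyne. Two bonds form, N7-C8 and N3-C6. The product, `CS(=O)(=O)[n:7]1[n:5][n:3][cH:6][c:8]1Cc1ncco1`, is a triazole in which the sulfonyl group on N7 and the methylene group on C8 stand on neighbouring ring atoms.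

From these structures the forecaster reasoned that the sulfonyl group would lower the azide orbitals and make partner A a much better electrophile than an alkyl azide. The forecaster expected partner B to be an ordinary, modestly nucleophilic reaction partner, and it expected a barrier somewhat below that of a generic azide and alkyne pair. The forecaster argued that the filled orbital of the alkyne and the empty orbital of the azide should interact best at N3 and C6. It concluded that N3-C6 should be shorter and further developed than N7-C8 at the transition state.

The optimised saddle point has 2.22 Å for N7-C8 and 2.11 Å for N3-C6 at the transition state. The forecast of 2.35 Å for N7-C8 came out 0.13 Å too long, which counts as a hit. At the other end of the azide, the forecast of 2.15 Å for N3-C6 came out 0.04 Å too long, which counts as a hit. The mode that crosses the saddle point has a single imaginary frequency of 430i cm-1. The path finishes with an N7-C8 distance of 1.37 Å at the product end of the path and an N3-C6 distance of 1.37 Å.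

How far have these bonds come? Bond orders are Wiberg bond orders in the IAO basis and charges are IAO charges, at B3LYP-D3(BJ)/def2-SVP. The saddle point shows N7-C8 with a bond order of 0.25 at the transition state and N3-C6 with a bond order of 0.34. On average the two forming bonds stand at 23% of their change in bond order. The calculation assigns a synchronicity of 0.89 at the transition state. This is an early transition state. Along the path the bonds change in one stage. On the progress of the two forming bonds, the blind forecast that N3-C6 would be further along than N7-C8 at the transition state has the numbers leaning in its favour: they put N3-C6 ahead, though not by enough on every measure for a firm call.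

How high is the barrier? Energies are given in electronic energy at ωB97M-V/def2-TZVP//B3LYP-D3(BJ)/def2-SVP in the gas phase and a barrier is counted from the separated molecules, unless something else is named. The calculation gives a 16.8 kcal/mol barrier at ωB97M-V/def2-TZVP//B3LYP-D3(BJ)/def2-SVP in the gas phase, in electronic energy, above the separated molecules. The blind forecast of 15.5 kcal/mol for the barrier in electronic energy above the separated molecules at ωB97M-V/def2-TZVP//B3LYP-D3(BJ)/def2-SVP in the gas phase came out 1.3 kcal/mol too low, which counts as a hit. What does it cost to bend each partner into shape? The electronic distortion energy of partner B at B3LYP-D3(BJ)/def2-SVP in the gas phase, 8.5 kcal/mol, is smaller than that of partner A, 22.7 kcal/mol. The 22.7 kcal/mol of electronic energy to distort partner A, the 8.5 kcal/mol of electronic energy to distort partner B and the electronic interaction energy of -23.5 kcal/mol between them add up to the barrier of 7.7 kcal/mol in electronic energy above the separated molecules at B3LYP-D3(BJ)/def2-SVP in the gas phase. Where does the step end? It closes with a -69.6 kcal/mol reaction energy at ωB97M-V/def2-TZVP//B3LYP-D3(BJ)/def2-SVP in the gas phase, in electronic energy, between the separate, relaxed molecules of the two sides.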